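Start with what you can read off the drawing. In `C[C:2](C)=[S+:9][O-:1]` the carbon C2 carries two methyl groups and a double bond to S9, and S9 carries O1; the formal positive charge sits on S9 and the formal negative charge on O1. In `FC(F)(F)OC[C:5]#[CH:3]` the triple bond joins C5 and C3. C3 is the terminal carbon and bears a hydrogen. C5 bears a methylene group, and the oxygen on that methylene group carries a trifluoromethyl group.

Now write the whole change out: `C[C:2](C)=[S+:9][O-:1].FC(F)(F)OC[C:5]#[CH:3]>>C[C:2]1(C)[S:9][O:1][C:5](COC(F)(F)F)=[CH:3]1`.

As drawn, from left to right, this step is a 1,3-dipolar cycloaddition of a sulfine (a thiocarbonyl oxide) to an alkyne.

Follow the labels across the arrow. Two bonds form, C2-C3 and O1-C5. On the left C2-S9 is a double bond and C3-C5 a triple bond; on the right C2-S9 is a single bond and C3-C5 a double bond. The two methyl groups stay on C2, and the side chain with the trifluoromethyl group stays on C5. What stands on the right is a ring of five atoms, in which C2 is joined to C3 and S9, and O1 is joined to S9 and C5. C3 keeps its hydrogen, so the double bond of the ring runs between the carbon with the side chain and the carbon with that hydrogen.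

Three questions stay open, and you will meet each of them along the path. You need two conventions for the numbers. What follows is electronic energy at B3LYP-D3(BJ)/def2-SVP in the gas phase, with each barrier counted from the complex of the two partners, wherever nothing else is named. As for the bonds, bond orders are Wiberg bond orders in the IAO basis and charges are IAO charges.

Where does the transition state lie? 36% of the stretch of the path in which the bonds change lies before the transition state. Look at C2-C3 and O1-C5 at that point. Once 36% of the stretch of the path in which the bonds change lies behind, the electronic energy at B3LYP-D3(BJ)/def2-SVP in the gas phase has come to 18.8 kcal/mol above the complex of the two partners; C2-C3 measures 2.14 Å (bond order 0.37), O1-C5 measures 2.23 Å (0.26). How far have the two new bonds come there on average? The two forming bonds have made 31% of their change in bond order at the transition state, on average: by that measure (under 40% early, over 60% late) it is early; where it lies on the way, in per cent of the stretch, is another measure. And how high is the saddle point? The calculation finds an 18.8 kcal/mol barrier above the complex of the two partners, in electronic energy at B3LYP-D3(BJ)/def2-SVP in the gas phase. Next to it stands a 26.1 kcal/mol barrier above the complex of the two partners, in electronic energy at ωB97M-V/def2-TZVP//B3LYP-D3(BJ)/def2-SVP in the gas phase.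

Along the path the bonds change in one stage. Take C2-C3 and O1-C5 once more. Once 100% of the stretch of the path in which the bonds change lies behind, the electronic energy at B3LYP-D3(BJ)/def2-SVP in the gas phase has come to 35.1 kcal/mol below the complex of the two partners; C2-C3 measures 1.57 Å (bond order 0.97), O1-C5 measures 1.43 Å (0.99). The point at 100% of that stretch is not the path's end: its energy stands 18.6 kcal/mol above the minimum at the product end of the path. The step closes with a reaction energy of -53.7 kcal/mol between the minima at the two ends of the path, in electronic energy at B3LYP-D3(BJ)/def2-SVP in the gas phase. Oxidised sulfur needs a larger basis than def2-SVP. This step's reaction energy is better taken from ωB97M-V/def2-TZVP, which on the same geometries gives -45.1 kcal/mol.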